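Question: follow the addition of `COC(=O)[CH:1]=[N+:3]=[N-:4]` to `[CH2:2]=[CH:7]SC` along its computed path, and say where the transition state lies, what its barrier is, and in what order the two new bonds are made.

The bonds change in a ring of five atoms: C1, N3 and N4 come from the diazo compound, C2 and C7 from the alkene. With labels the reaction is `COC(=O)[CH:1]=[N+:3]=[N-:4].CS[CH:7]=[CH2:2]>>COC(=O)[C@@H:1]1[N:3]=[N:4][CH2:2][C@H:7]1SC`. In `COC(=O)[CH:1]=[N+:3]=[N-:4]` the carbon C1 carries the ester group and a hydrogen, N3 carries the formal positive charge, and the terminal N4 carries the formal negative charge. In `CS[CH:7]=[CH2:2]` the carbon C7 bears the methylthio group, and C2 is the methylene end. The ring is closed by two contacts. C1-C7 forms between the carbon next to the ester and the carbon next to sulfur. N4-C2 forms between the terminal nitrogen and the methylene end. Within the ring, C1-N3 drops to a single bond and C7-C2 drops to a single bond. The formal charges on N3 and N4 are gone in the product `COC(=O)[C@@H:1]1[N:3]=[N:4][CH2:2][C@H:7]1SC`, where the ester group and the methylthio group are placed on neighbouring ring carbons, C1 and C7.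

Three things are open. What are the two new contacts like at the reactant end and at the product end of the path? Where on the path is the top, and how high is it? Do the two new bonds change as a pair or in sequence?

Two conventions are needed for the walk. On energies, barriers are counted from the complex of the two partners; unless something else is named they are given in electronic energy, in the gas phase, at B3LYP-D3(BJ)/def2-SVP. On bonding, by bond order is meant the Wiberg bond order in the IAO basis, by charge the IAO charge.

Start at the reactant end and look at the two gaps that have to close, the one between the carbons and the one between nitrogen and carbon. The calculation gives that at 2% of the stretch of the path in which the bonds change the electronic energy at B3LYP-D3(BJ)/def2-SVP in the gas phase is 10.9 kcal/mol above the complex of the two partners, with C1-C7 at 2.67 Å (bond order 0.05), N4-C2 at 2.52 Å (0.06).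

Next comes the top of the path. What has to be located is its place in the stretch, and the calculation gives that the transition state lies at 43% of the stretch of the path in which the bonds change. As for how the two contacts compare there, N4-C2 and C1-C7 are about equally far along at the transition state. For the height of this point the calculation gives a 23.1 kcal/mol barrier in electronic energy above the complex of the two partners at B3LYP-D3(BJ)/def2-SVP in the gas phase. On the same geometry, the second treatment of the energy gives a 25.1 kcal/mol barrier in electronic energy above the complex of the two partners at ωB97M-V/def2-TZVP//B3LYP-D3(BJ)/def2-SVP in the gas phase.

Beyond the top, look at the same two contacts again, now at the product end, where the drawn structure shows them as ring bonds. The calculation gives that at 98% of the stretch of the path in which the bonds change the electronic energy at B3LYP-D3(BJ)/def2-SVP in the gas phase is -11.0 kcal/mol above the complex of the two partners, with C1-C7 at 1.65 Å (bond order 0.92), N4-C2 at 1.59 Å (0.94).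

The question of sequence remains, and it concerns the whole path and its two ring-closing contacts. The calculation gives that along the path N4-C2 and C1-C7 change together.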